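Exam question: follow the reaction `CN(C)C(=O)[C:8]#[N+:3][N-:7]C.FC(F)(F)[C:4]#[N:9]>>CN(C)C(=O)[c:8]1[n:3][n:7](C)[c:4](C(F)(F)F)[n:9]1` along its path and state where its transition state lies and how high it stands.

Answer: the groups on the reacting atoms come first. In `CN(C)C(=O)[C:8]#[N+:3][N-:7]C`, C8 carries the dimethylamide group through that group's carbonyl carbon and is joined to N3 by a triple bond. N3 bears a formal positive charge. Its neighbour N7 bears a formal negative charge and a methyl group. The reacting ends of this species are C8 and N7, with N3 between them. In `FC(F)(F)[C:4]#[N:9]`, C4 carries the trifluoromethyl group and is joined to N9 by a triple bond. The reacting ends of this species are C4 and N9, the two atoms of the cyano group.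

As drawn, from left to right, this step is a 1,3-dipolar cycloaddition of a nitrile imine to a cyano group.

The product `CN(C)C(=O)[c:8]1[n:3][n:7](C)[c:4](C(F)(F)F)[n:9]1` shows which atoms end up linked. C8-N9 forms and N7-C4 forms, so two bonds join the two species. The product as drawn holds a five-membered ring. In that ring, N3 lies between C8 and N7, and N9 lies between C8 and C4. C8-N3 and N9-C4, triple bonds on the left of the arrow, both stand in the ring on the right. The dimethylamide group stays on C8, the methyl group on N7 and the trifluoromethyl group on C4.

Two conventions apply from here on. Here the level is B3LYP-D3(BJ)/def2-SVP in the gas phase, energies are told in electronic energy and a barrier is measured from the complex of the two partners, save where something else is named. The bond orders are of Wiberg's kind, in the IAO basis and the charges are IAO charges.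

Take the distances C8-N9 and N7-C4: the point at 1% of the stretch of the path in which the bonds change has an electronic energy at B3LYP-D3(BJ)/def2-SVP in the gas phase of 3.9 kcal/mol above the complex of the two partners, with 2.75 Å for C8-N9 (bond order 0.05), 2.36 Å for N7-C4 (0.12).

Where does the transition state lie? The transition state is reached at 36% of the stretch of the path in which the bonds change. How high does it stand? The calculation finds a barrier that comes to 7.6 kcal/mol in electronic energy above the complex of the two partners at B3LYP-D3(BJ)/def2-SVP in the gas phase, and beside it stands a barrier that comes to 10.3 kcal/mol in electronic energy above the complex of the two partners at ωB97M-V/def2-TZVP//B3LYP-D3(BJ)/def2-SVP in the gas phase. How far have the two forming bonds come at the transition state? At the transition state the two forming bonds stand, on average, at 20% of their change in bond order; under 40% counts as early and over 60% as late, so it is early; the per cent of the stretch measures something else, the place on the way. The path runs in one stage.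

Look again at C8-N9 and N7-C4: the point at 98% of the stretch of the path in which the bonds change has an electronic energy at B3LYP-D3(BJ)/def2-SVP in the gas phase of 51.8 kcal/mol below the complex of the two partners, with 1.49 Å for C8-N9 (bond order 1.20), 1.38 Å for N7-C4 (1.22).

From the point at 98% of that stretch the energy has 26.6 kcal/mol yet to fall to the minimum at the product end of the path. The calculation gives a reaction energy of -78.4 kcal/mol in electronic energy between the minima at the two ends of the path at B3LYP-D3(BJ)/def2-SVP in the gas phase.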